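How high is the barrier when this hydroxy ketone turns into a hydroxy aldehyde, and what margin belongs on such a figure?

Start from the drawing, `C#C[C:4](=[O:5])[CH2:6][OH:1]>>C#C[C@H:4]([OH:5])[CH:6]=[O:1]`: C4 is a ketone carbon, double-bonded to O5 and carrying an ethynyl group, and its neighbour C6 carries the hydroxyl group of O1 and H1, the hydrogen H6 and one further hydrogen. A carbon-hydrogen bond forms, a hydrogen-oxygen bond forms, a carbon-hydrogen bond breaks, a hydrogen-oxygen bond breaks, a carbon-oxygen single bond becomes a double bond and a carbon-oxygen double bond becomes a single bond: this step and the other members of its class, steps that start from one molecule, taken from two public data sets and computed anew, share this pattern of bonds. In the steps of one class the same bonds change and the same ones share an atom; the members have at most 10 non-hydrogen atoms.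

The reactant, `C#C[C:4](=[O:5])[CH2:6][OH:1]`, is a chain of four carbons with the triple bond at one end, the alcohol at the other and the ketone between them. Two hydrogens change their atoms: C6-H6 breaks and C4-H6 forms, and O1-H1 breaks and O5-H1 forms. O1-C6 rises to a double bond, and C4-O5 drops to a single bond. At the saddle point the reacting atoms C4, H6, C6, O1, H1 and O5 form a ring of six atoms. The product, `C#C[C@H:4]([OH:5])[CH:6]=[O:1]`, is new at both carbons: C6 is now an aldehyde carbon, and C4 is a stereocentre bearing the former H6, the hydroxyl group of O5, the ethynyl group and C6.

Both barriers count from the minimum at the reactant end of the path, at B3LYP-D3(BJ)/def2-SVP, with geometries and harmonic frequencies of that level, as an ideal gas at 298.15 K and 1 atm; in this class one molecule passes through the saddle point. Zero-point energy, thermal enthalpy and entropy all change on the way up; the first two changes, and minus the temperature times the third, make the electronic barrier a free energy of activation. This step's barrier: 42.8 kcal/mol in electronic energy, 40.2 kcal/mol in free energy; the correction is -2.6 kcal/mol. In the 76 steps counted for this class the median correction is -3.2 kcal/mol, four in five from -4.3 kcal/mol to -2.5 kcal/mol; this step's correction lies inside that range. Taking 3.2 kcal/mol off the electronic barrier of each of these steps gave the one in free energy to within 1.1 kcal/mol in at least four cases in five: the margin to keep. The rule's answer for this step is 39.6 kcal/mol, the calculated barrier 40.2 kcal/mol; they part by 0.6 kcal/mol: inside the margin.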